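Notes to self, on one ring closure. Start with the drawing: `CCC[N+:2](=[CH2:1])[C-:8](C(C)=O)[C:7](C)=[O:3]>>CCC[N:2]1[CH2:1][O:3][C:7](C)=[C:8]1C(C)=O`. N2 carries a propyl group, the methylene end C1 and the carbon C8, and it holds the formal plus charge. C8 holds the formal minus charge and bears two acetyl groups. One of these is the group with C7 and its carbonyl oxygen O3, and C7 also carries a methyl group. The other acetyl group stays out of the reaction.

C1-O3 forms, and that joins N2, C1, O3, C7 and C8 into the five-membered ring of the product. N2-C1 drops to a single bond, C7-O3 drops to a single bond, and C8-C7 rises to a double bond. The product has no formal charges left. As drawn, from left to right, this step is a ring closure of an acyl azomethine ylide to a 4-oxazoline.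

The saddle point and the minima on both sides were optimised at B3LYP-D3(BJ)/def2-SVP, and every other level here is a single point on those structures. At the saddle point the shape is s-cis: the non-reacting carbonyl group on C8 has its oxygen on the same side of its bond to C8 as the forming double bond C8-C7. How high is the barrier to this closure? How far does that number differ from level to level? Where does the reaction energy lie at each one?

Before any energy, the convention: the level is B3LYP-D3(BJ)/def2-SVP in the gas phase and the energies are given in electronic energy, unless something else is named; a barrier is counted from the reactant at its lowest located minimum.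

Shifts go ahead of the barriers. Basis set alone changed: set against B3LYP-D3(BJ)/def2-SVP, B3LYP-D3(BJ)/def2-TZVP//B3LYP-D3(BJ)/def2-SVP moves the barrier, counted from the reactant at its lowest located minimum, by 0.4 kcal/mol, which counts as about the same, both in electronic energy in the gas phase. Now functional and basis set both changed: set against B3LYP-D3(BJ)/def2-SVP, PBE0-D3(BJ)/def2-TZVP//B3LYP-D3(BJ)/def2-SVP moves the barrier, counted from the reactant at its lowest located minimum, by 0.8 kcal/mol, which counts as about the same, both in electronic energy in the gas phase. The third functional comes with two basis sets, taken one at a time: set against B3LYP-D3(BJ)/def2-SVP, ωB97X-D/6-311+G(d,p)//B3LYP-D3(BJ)/def2-SVP moves the barrier, counted from the reactant at its lowest located minimum, by 0.2 kcal/mol, which counts as about the same, both in electronic energy in the gas phase. And for its second basis set, set against B3LYP-D3(BJ)/def2-SVP, ωB97X-D/def2-SVP//B3LYP-D3(BJ)/def2-SVP moves the barrier, counted from the reactant at its lowest located minimum, by 0.4 kcal/mol, which counts as about the same, both in electronic energy in the gas phase.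

Now the barriers themselves, in that same order of levels, with the level of the geometry at the front. Keeping the structures of the saddle point and of the minima on both sides as B3LYP-D3(BJ)/def2-SVP gave them, the barrier in electronic energy above the reactant at its lowest located minimum in the gas phase is 1.8 kcal/mol at B3LYP-D3(BJ)/def2-SVP, 2.2 kcal/mol at B3LYP-D3(BJ)/def2-TZVP, 1.0 kcal/mol at PBE0-D3(BJ)/def2-TZVP, 1.9 kcal/mol at ωB97X-D/6-311+G(d,p) and 1.4 kcal/mol at ωB97X-D/def2-SVP.

Now the two ends of the path, product set against reactant. For this closure the starting level has a -10.7 kcal/mol reaction energy in electronic energy between the separate, relaxed molecules of the two sides at B3LYP-D3(BJ)/def2-SVP in the gas phase. The same order of levels again, beginning with the change of basis set alone: here the step shows a -9.5 kcal/mol reaction energy in electronic energy between the separate, relaxed molecules of the two sides at B3LYP-D3(BJ)/def2-TZVP//B3LYP-D3(BJ)/def2-SVP in the gas phase. Next comes a -15.0 kcal/mol reaction energy in electronic energy between the separate, relaxed molecules of the two sides at PBE0-D3(BJ)/def2-TZVP//B3LYP-D3(BJ)/def2-SVP in the gas phase. Then there is a -14.1 kcal/mol reaction energy in electronic energy between the separate, relaxed molecules of the two sides at ωB97X-D/6-311+G(d,p)//B3LYP-D3(BJ)/def2-SVP in the gas phase. The last entry is a -15.8 kcal/mol reaction energy in electronic energy between the separate, relaxed molecules of the two sides at ωB97X-D/def2-SVP//B3LYP-D3(BJ)/def2-SVP in the gas phase.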